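`C1CO[B:3]([CH2:2][CH:8]=[CH2:5])O1.CCC[CH:9]=[O:7]`

The boron atom B3 of `C1CO[B:3]([CH2:2][CH:8]=[CH2:5])O1` sits in a five-membered ring, bonded to its two ring oxygens, and its third bond goes to the methylene carbon C2. C2 is joined to C8, a carbon bearing one hydrogen, and C8 carries the terminal methylene carbon C5 through a double bond. In `CCC[CH:9]=[O:7]`, the carbonyl carbon C9 bears a hydrogen and a propyl chain, and O7 is its doubly bonded oxygen. The product as drawn is `CCC[C@@H:9]([CH2:5][CH:8]=[CH2:2])[O:7][B:3]1OCCO1`. As drawn, from left to right, this step is an allylboration of an aldehyde.

Which new bonds join the two molecules? There are two of them, one at each end of the allyl chain's path across the aldehyde. The C5-C9 bond forms between the terminal carbon and the carbonyl carbon, and the B3-O7 bond forms between boron and the carbonyl oxygen.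

What does boron give up? The C2-B3 bond breaks, and it is the one bond in this step that does.

What happens to the two double bonds of the reactants? C5-C8 drops to a single bond, C8-C2 rises to a double bond, and O7-C9 drops to a single bond.

What is new in the product? C9 is a stereocentre bearing its hydrogen, the propyl chain, O7 and C5. C2 is now a terminal methylene carbon. B3 keeps its five-membered ring and bears O7 in place of C2.

What shape do the reacting atoms take on the way? At the saddle point in the calculation, B3, C2, C8, C5, C9 and O7 form a ring of six atoms, a chair.

Gas phase, electronic energies, barriers from the complex of the two partners; the geometries come from B3LYP-D3(BJ)/def2-SVP. Counted from the separated molecules this step's barrier at B3LYP-D3(BJ)/def2-SVP is 0.3 kcal/mol: the two first bind to a complex 8.6 kcal/mol below them, and it is from that complex that the climb to the saddle point starts; so the barriers here count from it. One caution: in a basis of this size each partner borrows the other's basis functions once the two are close, which lowers the complex and the transition state by a few kcal/mol against the separated molecules (basis-set superposition).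

The barrier of this step: 8.9 kcal/mol at B3LYP-D3(BJ)/def2-SVP; 12.3 kcal/mol at ωB97M-V/def2-TZVP; the move, +3.4 kcal/mol. That move has a median of +3.5 kcal/mol in its class (112 steps computed alike) and runs from +2.6 kcal/mol to +4.8 kcal/mol in eight of ten: this step lies inside that span. For a next step of this class computed alike: add the class's median to the barrier at B3LYP-D3(BJ)/def2-SVP and allow for 1.3 kcal/mol: in eight of ten or more of these steps the sum lay that near the barrier at ωB97M-V/def2-TZVP. On this step itself 8.9 kcal/mol with the median added gives 12.4 kcal/mol, 0.1 kcal/mol from the 12.3 kcal/mol at ωB97M-V/def2-TZVP: within that allowance; without the median added the miss is 3.4 kcal/mol; this step is one of the 112 steps counted.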